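In `CC[C:7](CC)([C:5](=[O:8])[O-:6])[N+:10](=[O:9])[O-:2]>>CC[C:7](CC)=[N+:10]([O-:9])[O-:2].[C:5](=[O:8])=[O:6]` the one bond that has to break is C5-C7; none is drawn as forming. The step drawn here, read from left to right, is a loss of carbon dioxide from a nitroacetate anion.

C7 carries two ethyl groups, the nitrogen N10 of the nitro group and the carboxylate carbon C5. O6 holds the formal negative charge of the carboxylate, and in the drawn product O6-C5 rises to a double bond. On the other side of the cleavage, C7-N10 rises to a double bond and N10-O9 drops to a single bond, which leaves two formally negative oxygens on N10. C5-O8 is drawn double on both sides and N10-O2 single on both sides, so the drawing is silent on those two.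

Two questions are open at the saddle point. How far has C5-C7 stretched, and how far have the bonds around it moved? The optimised structures have C5-C7 at 1.59 Å at the reactant end of the path and C5-C7 at 2.34 Å at the transition state. Bond orders are Wiberg bond orders in the IAO basis and charges are IAO charges, at B3LYP-D3(BJ)/ma-def2-SVP (with p functions on hydrogen). On that count the saddle point has a C5-C7 bond order of 0.20 at the transition state, and C5-C7 has made 78% of its change in bond order. Around C5 the same structure has an O6-C5 bond order of 1.81 and a C5-O8 bond order of 1.80. Around N10 it has a C7-N10 bond order of 1.28, an N10-O9 bond order of 1.25 and an N10-O2 bond order of 1.24.

Which of the two carbons takes on electron density as the bond parts? The calculation places a charge of 0.51 e on C5 at the reactant end of the path and a charge of 0.62 e on C5 at the transition state. For the other carbon the values are a charge of 0.03 e on C7 at the reactant end of the path and a charge of -0.05 e on C7 at the transition state.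

Where between reactant and product does this structure lie? The transition state is late, and along the path the bonds change in one stage.

How high is the climb to it? The setting, unless another is named: electronic energy, ωB97M-V/def2-TZVP//B3LYP-D3(BJ)/ma-def2-SVP (with p functions on hydrogen), a conductor-like polarizable continuum model of water, with a barrier measured from the minimum at the reactant end of the path; the geometries were optimised in that medium too. The calculation gives a barrier of 19.6 kcal/mol above the minimum at the reactant end of the path, in electronic energy at ωB97M-V/def2-TZVP//B3LYP-D3(BJ)/ma-def2-SVP (with p functions on hydrogen) in a conductor-like polarizable continuum model of water. And the medium? Going from the gas phase to a conductor-like polarizable continuum model of water at B3LYP-D3(BJ)/ma-def2-SVP (with p functions on hydrogen), both on the geometries optimised in a conductor-like polarizable continuum model of water, in electronic energy, raises the barrier, counted from the reactant at its lowest located minimum, by 4.7 kcal/mol. Where does the step end? The path closes with a 13.6 kcal/mol reaction energy between the minima at the two ends of the path, in electronic energy at ωB97M-V/def2-TZVP//B3LYP-D3(BJ)/ma-def2-SVP (with p functions on hydrogen) in a conductor-like polarizable continuum model of water.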